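Student: How far does the barrier of this cycloaddition depend on the level at which it is evaluated?

Let us begin with the structures. In `COC(=O)[C:8](C#N)=[N+:6]=[N-:3]` the carbon C8 carries a methyl ester group and a cyano group, and it is joined to N6, which bears a formal positive charge; the terminal N3 bears the formal negative charge. In `O=C[CH:5]=[CH2:2]` the carbon C5 carries the aldehyde group, and C2 is the unsubstituted methylene end. The product is `COC(=O)[C@@:8]1(C#N)[N:6]=[N:3][CH2:2][C@@H:5]1C=O`. To get there, C8-C5 forms and N3-C2 forms. C8-N6 drops to a single bond, and C5-C2 drops to a single bond as well. At the saddle point the reacting atoms C8, N6, N3, C2 and C5 form a ring of five atoms.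

The saddle point and the minima on both sides were optimised at B3LYP-D3(BJ)/def2-SVP in the gas phase; every other level named below is a single point on those geometries. Before any energy appears, the convention: barriers are counted from the separated molecules; unless something else is named they are given in electronic energy, in the gas phase, at B3LYP-D3(BJ)/def2-SVP.

What does each change of level do to the barrier, and by how much? We keep the name of the starting level and take the other basis sets in turn. For the Pople-type basis, going from B3LYP-D3(BJ)/def2-SVP to B3LYP-D3(BJ)/6-31G(d)//B3LYP-D3(BJ)/def2-SVP, in electronic energy in the gas phase, lowers the barrier, counted from the separated molecules, by 2.1 kcal/mol. For the triple-zeta basis, going from B3LYP-D3(BJ)/def2-SVP to B3LYP-D3(BJ)/def2-TZVP//B3LYP-D3(BJ)/def2-SVP, in electronic energy in the gas phase, raises the barrier, counted from the separated molecules, by 3.0 kcal/mol. Next come the two remaining level names with that triple-zeta basis. In one case, going from B3LYP-D3(BJ)/def2-SVP to M06-2X/def2-TZVP//B3LYP-D3(BJ)/def2-SVP, in electronic energy in the gas phase, raises the barrier, counted from the separated molecules, by 6.4 kcal/mol. In the other, going from B3LYP-D3(BJ)/def2-SVP to PBE0-D3(BJ)/def2-TZVP//B3LYP-D3(BJ)/def2-SVP, in electronic energy in the gas phase, raises the barrier, counted from the separated molecules, by 1.1 kcal/mol.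

How high, then, is the barrier itself in each case? Set side by side, on the geometries optimised at B3LYP-D3(BJ)/def2-SVP, the saddle point's and those of the minima on both sides, the barrier in electronic energy above the separated molecules in the gas phase comes to 16.4 kcal/mol at B3LYP-D3(BJ)/def2-SVP, 14.3 kcal/mol at B3LYP-D3(BJ)/6-31G(d), 19.4 kcal/mol at B3LYP-D3(BJ)/def2-TZVP, 22.8 kcal/mol at M06-2X/def2-TZVP, 15.4 kcal/mol at PBE0-D3(BJ)/def2-SVP and 17.4 kcal/mol at PBE0-D3(BJ)/def2-TZVP.

What about the energy of the whole step, from the two reactants to the ring product? At the geometry's own level the calculation finds a reaction energy of -19.7 kcal/mol in electronic energy between the separate, relaxed molecules of the two sides at B3LYP-D3(BJ)/def2-SVP in the gas phase. The Pople-type basis yields a reaction energy of -23.0 kcal/mol in electronic energy between the separate, relaxed molecules of the two sides at B3LYP-D3(BJ)/6-31G(d)//B3LYP-D3(BJ)/def2-SVP in the gas phase. With the triple-zeta basis the result is a reaction energy of -14.5 kcal/mol in electronic energy between the separate, relaxed molecules of the two sides at B3LYP-D3(BJ)/def2-TZVP//B3LYP-D3(BJ)/def2-SVP in the gas phase. The next level has a reaction energy of -21.0 kcal/mol in electronic energy between the separate, relaxed molecules of the two sides at M06-2X/def2-TZVP//B3LYP-D3(BJ)/def2-SVP in the gas phase. The remaining one comes out with a reaction energy of -24.4 kcal/mol in electronic energy between the separate, relaxed molecules of the two sides at PBE0-D3(BJ)/def2-TZVP//B3LYP-D3(BJ)/def2-SVP in the gas phase.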